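Start with what you can read off the drawings. In `C/[N+:6]([CH2-:2])=[CH:4]/C#N` the methylene end C2 and the carbon C4 are both joined to N6, and C4 carries the cyano group. The alkene of the nitro member, `C/[CH:5]=[CH:9]/[N+](=O)[O-]`, has a methyl group on C5 and the nitro group on C9. The alkene of the methylsulfonyl member, `CS(=O)(=O)/[CH:9]=[CH:5]/C`, has the same methyl group on C5 and a methylsulfonyl group on C9. So what has been changed, and where? One group, sitting directly on an atom that gains a bond: C4-C9 forms, C2-C5 forms, and C9-C5 and C4-N6 each drop to a single bond. Both members have an endo transition state.

What would you guess from the structures alone? The forecaster reasoned that the nitro group would be the stronger acceptor, conjugated straight into the double bond. It reasoned that the methylsulfonyl group would withdraw mostly through induction. More positive character on C5 should then let C2-C5 form at less cost in the nitro member. The forecaster expected the nitro oxygens to make a favourable electrostatic contact with the ylide. The forecaster concluded that the nitro member would have the lower barrier, and it judged how wide the gap would be. What follows is electronic energy at ωB97M-V/def2-TZVP on geometries from B3LYP-D3(BJ)/def2-SVP in the gas phase wherever nothing else is named, with each barrier counted from the separated molecules. The blind forecast that the nitro member would have the lower barrier does not hold: the barrier in electronic energy above the separated molecules at ωB97M-V/def2-TZVP//B3LYP-D3(BJ)/def2-SVP in the gas phase for the nitro member, -3.8 kcal/mol, is higher than that for the methylsulfonyl member, -5.1 kcal/mol. On the width of the gap, the blind forecast of 3.0 kcal/mol for the gap by which the nitro member would lie below the other, both barriers taken in electronic energy above the separated molecules at ωB97M-V/def2-TZVP//B3LYP-D3(BJ)/def2-SVP in the gas phase, came out 4.3 kcal/mol too large. With the group on C9 exchanged, the barrier in electronic energy above the separated molecules at ωB97M-V/def2-TZVP//B3LYP-D3(BJ)/def2-SVP in the gas phase of the methylsulfonyl member lies 1.3 kcal/mol below that of the nitro member.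

Now look inside the two transition states. The bond orders are of Wiberg's kind, in the IAO basis, at B3LYP-D3(BJ)/def2-SVP. The group sits on C9. You have two bonds to ask about, then: C4-C9 at the group's own carbon, and C2-C5 at the methyl-bearing carbon. How far has each come? The two members are about the same in the mean share of their change in bond order that the two forming bonds have made, the share of its change in bond order that C4-C9 has made and the share of its change in bond order that C2-C5 has made, all at the transition state. Bond against bond, at the transition state of the nitro member, C4-C9 is less advanced than C2-C5. How evenly do the two bonds change? The synchronicity at the transition state of the methylsulfonyl member, 0.77, is larger than that at the transition state of the nitro member, 0.64. Where on the path does the saddle point sit? The transition state is early in both members. And where does the step end? The reaction energy in electronic energy between the separate, relaxed molecules of the two sides at ωB97M-V/def2-TZVP//B3LYP-D3(BJ)/def2-SVP in the gas phase for the nitro member, -62.6 kcal/mol, is higher than that for the methylsulfonyl member, -64.6 kcal/mol. Last, set this beside the barriers you have already seen: the barrier in electronic energy above the separated molecules at B3LYP-D3(BJ)/def2-SVP in the gas phase for the nitro member, -8.4 kcal/mol, is higher than that for the methylsulfonyl member, -12.3 kcal/mol.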